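Take the bonds that have to change, by their labels, in this reaction: `CO[C@H:6]1[CH:9]=[C:3](C2CC2)[C:4]1=O>>CO/[CH:6]=[CH:9]/[C:3](C1CC1)=[C:4]=O`. C4-C6 breaks. C4-C3 rises to a double bond and C9-C6 rises to a double bond, while C3-C9 drops to a single bond. No pair of atoms becomes newly bonded. Both sides hold the same atoms, so nothing enters and nothing leaves.

The drawn reactant is a four-membered ring of C3, C4, C6 and C9. C4 carries the carbonyl oxygen, C3 the cyclopropyl group, and C6 the methoxy group. C6 is a stereocentre in the ring, and in the open chain that centre is gone. C4 ends up with double bonds to C3 and to its oxygen. The product is drawn with the methoxy oxygen and C3 on opposite sides of the new double bond between C6 and C9.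

As drawn, from left to right, this step is an electrocyclic ring opening of a cyclobutenone to a vinylketene.

The saddle point and the minima on both sides were optimised at B3LYP-D3(BJ)/def2-SVP, and every other level here is a single point on those geometries. Three questions stand open. What does it cost to get from the ring to the saddle point? How far apart do the levels put that cost? And what balance between ring and open chain does each level give?

For what comes next, unless something else is named, an energy here is an electronic energy at B3LYP-D3(BJ)/def2-SVP in the gas phase, and a barrier is counted from the reactant at its lowest located minimum. On that footing, the step has a barrier in electronic energy above the reactant at its lowest located minimum at B3LYP-D3(BJ)/def2-SVP in the gas phase that comes to 22.3 kcal/mol.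

Now keep the structures as they are and change the method. The first single point gives a barrier in electronic energy above the reactant at its lowest located minimum at PBE0-D3(BJ)/def2-TZVP//B3LYP-D3(BJ)/def2-SVP in the gas phase that comes to 24.2 kcal/mol. The second brings a barrier in electronic energy above the reactant at its lowest located minimum at ωB97X-D/def2-SVP//B3LYP-D3(BJ)/def2-SVP in the gas phase that comes to 27.0 kcal/mol. The third, which keeps that functional's name and changes the basis set, comes out with a barrier in electronic energy above the reactant at its lowest located minimum at ωB97X-D/def2-TZVP//B3LYP-D3(BJ)/def2-SVP in the gas phase that comes to 26.3 kcal/mol.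

Now the balance between the two ends of the step. The geometry's own level yields a reaction energy in electronic energy between the separate, relaxed molecules of the two sides at B3LYP-D3(BJ)/def2-SVP in the gas phase that comes to -5.2 kcal/mol. The first single point has a reaction energy in electronic energy between the separate, relaxed molecules of the two sides at PBE0-D3(BJ)/def2-TZVP//B3LYP-D3(BJ)/def2-SVP in the gas phase that comes to -1.6 kcal/mol. The second has a reaction energy in electronic energy between the separate, relaxed molecules of the two sides at ωB97X-D/def2-SVP//B3LYP-D3(BJ)/def2-SVP in the gas phase that comes to -0.8 kcal/mol. The third has a reaction energy in electronic energy between the separate, relaxed molecules of the two sides at ωB97X-D/def2-TZVP//B3LYP-D3(BJ)/def2-SVP in the gas phase that comes to -1.9 kcal/mol.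

Back to the saddle point, with each single point set against the level on which the structures were optimised, in the same order as before. For the first one, in electronic energy in the gas phase, the change from B3LYP-D3(BJ)/def2-SVP to PBE0-D3(BJ)/def2-TZVP//B3LYP-D3(BJ)/def2-SVP raises the barrier, counted from the reactant at its lowest located minimum, by 1.9 kcal/mol. For the second, in electronic energy in the gas phase, the change from B3LYP-D3(BJ)/def2-SVP to ωB97X-D/def2-SVP//B3LYP-D3(BJ)/def2-SVP raises the barrier, counted from the reactant at its lowest located minimum, by 4.7 kcal/mol. And for the third, in electronic energy in the gas phase, the change from B3LYP-D3(BJ)/def2-SVP to ωB97X-D/def2-TZVP//B3LYP-D3(BJ)/def2-SVP raises the barrier, counted from the reactant at its lowest located minimum, by 4.0 kcal/mol.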